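`Clc1cccc([C@@H:4]2[CH:7]=[CH:3][CH2:5][N:1]=[N:9]2)c1>>Clc1cccc(/[CH:4]=[CH:7]\[CH:3]=[CH2:5])c1.[N:1]#[N:9]`

`c1cc([C@@H:4]2[CH:7]=[CH:3][CH2:5][N:1]=[N:9]2)co1>>c1cc(/[CH:4]=[CH:7]\[CH:3]=[CH2:5])co1.[N:9]#[N:1]`

The two reactions shown share their class: either one, taken from left to right as drawn, is a retro-Diels-Alder loss of dinitrogen from a 3,6-dihydropyridazine to a diene.

The 3-chlorophenyl member and the 3-furyl member share one left-hand skeleton: a six-membered ring of four carbons and two adjacent nitrogens, with one carbon-carbon double bond and one nitrogen-nitrogen double bond. Round that ring the atoms run N1, N9, C4, C7, C3, C5 in both members. The right-hand side of each reaction holds two molecules: an open-chain diene with its carbons in the sequence C4, C7, C3, C5, and dinitrogen made up of N1 and N9. C4-N9 and C5-N1 stand on the left-hand side and are gone on the right-hand side. C4-C7 rises to a double bond, and C3-C5 rises to a double bond. C7-C3, the double bond of the ring, drops to a single bond. N1-N9 rises to a triple bond. The one group that is changed is the substituent on C4: a 3-chlorophenyl group in the 3-chlorophenyl member, a 3-furyl group in the 3-furyl member. On the left-hand side it sits on C4, an atom whose bond to N9 is one of those that break. On the right-hand side it sits on the same atom, an end of the diene; C5, the other end, is a methylene end.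

The structures of reactants and products were optimised once, at B3LYP-D3(BJ)/def2-SVP, and their harmonic frequencies come from that level too; right-hand side less left-hand side, taken between the separate, relaxed molecules of the two sides: that is either member's reaction energy; a difference of 1.0 kcal/mol or less is too close to call; above that, the lower reaction energy is the more negative or less positive one; the four reaction energies are computed at B3LYP-D3(BJ)/def2-SVP for the gas phase; in the free energies the temperature is 298.15 K and each molecule is an ideal gas at 1 atm; one molecule ends as two in both reactions: translation and rotation are gained at the cost of vibration, a gain of entropy that the free energy counts and the electronic energy does not.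

The reaction energies in electronic energy are -34.8 kcal/mol (the 3-chlorophenyl member) and -36.5 kcal/mol (the 3-furyl member): a difference of 1.7 kcal/mol, and the 3-furyl member lies lower.

In free energy the reaction energy of the 3-chlorophenyl member is -49.6 kcal/mol and that of the 3-furyl member -51.3 kcal/mol, so that the 3-furyl member lies 1.7 kcal/mol lower.

On paper, the 3-furyl member's reaction forwards and the 3-chlorophenyl member's backwards add up to an exchange, whose energy is the 3-furyl member's reaction energy less the 3-chlorophenyl member's.

On going from electronic energy to free energy the reaction energy of the 3-chlorophenyl member shifts by -14.8 kcal/mol, the one of the 3-furyl member by -14.8 kcal/mol: the difference stays at -1.7 kcal/mol, the same to the tenth.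

For 315 pairs from 253 reactions of the class, the median shift of a reaction energy is 14.8 kcal/mol in size, the median change of a difference 0.4 kcal/mol; eight in ten differences change by 0.8 kcal/mol or less; for the 240 pairs that can be ranked in electronic energy, the ranking in free energy is the same in 216, reversed in none and too close to call in 24; this pair was itself counted.

For one more pair from the class, carry the difference in electronic energy over unchanged; eight times out of ten the difference in free energy lies within 0.8 kcal/mol of that; of the 240 ranked pairs the ranking survives in 216; single reaction energies are shifted at least twice as much, 14.8 kcal/mol against 0.4 kcal/mol in the median; what is measured is the change of the kind of energy, not the error of the harmonic treatment.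

In this pair the difference is the same to the tenth at both settings, within the rule's 0.8 kcal/mol; the 3-furyl member stays the lower member, in electronic energy and in free energy.

How often such an estimate holds was counted on some computed cases of the class; for further cases it may hold less often.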